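We stand at the board and look first at what flanks the moving bond in this molecule: `[nH]1c2ncc[cH:2][c:4]2[n:7](-[c:8]2[c:3](ccc(N3CCNCCC3)[n:5]2)[Cl:9])[c:1]1=[O:6]` Next to the axis, C1 bears a carbonyl oxygen, C4 belongs to a fused ring, N5 is bare and C3 bears a chlorine. The bond N7-C8 joins a pyridine ring fused to a five-membered cyclic urea to a second pyridine ring, which carries a seven-membered ring with two nitrogens on its far side. What happens here is a biaryl-type turn through the plane. Start and end are drawn alike, and we watch one ring turn against the other about N7-C8. Both geometries and energies are those of a neural network potential named OrbMol v2.

The forecaster, seeing only the drawing and the motion, reasoned that Cl9 could sit beside neither O6 nor H2 in a flat arrangement, so the start had to be strongly twisted. Some conjugation between N7 and the electron-poor pyridine ring, with a weak attraction between H2 and N5, was taken to hold the rings short of perpendicular. In the flat form the forecaster judged H2 meeting N5 harmless, even mildly attractive, and placed the whole cost on the other side, where Cl9 is pressed against O6. That contact looked both steric and electrostatic, with two electron-rich atoms forced well inside their contact distance. The five-membered ring seemed to help, its outer angles splaying and leaving the oxygen further off than a six-membered ring would. Bending at C8 and moving the chlorine and oxygen apart offered further relief, while the amino group on the far side counted for little. The forecaster therefore settled on a moderate barrier.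

Now we put the calculation on the board beside that forecast. At the saddle point C4 faces N5 and C1 faces C3. We follow the angle first: the twist about N7-C8 passes from about 55° in the form it leaves to 3° at the saddle and to about 55° in the form it reaches. The guess of 65° for the twist at the start was about 10° too wide. The dihedral angle C4-N7-C8-C3 is 179° at the saddle. Next we look at the frame around the moving bond. At the saddle point N7-C8 stands at 1.43 Å; it is 1.41 Å in the form it leaves and 1.41 Å in the form it reaches. The angle C4-N7-C8 reads 123° in the transition structure, against 125° in the form it leaves and 125° in the form it reaches. Then we check the two contacts. Where C4 passes N5, the nearest approach is H2···N5 at 2.29 Å. Where C1 passes C3, O6···Cl9 closes to 2.74 Å in the transition state.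

We turn to the energy. Barriers start from the starting form, in gas-phase electronic energy. On that scale we write down a 14.2 kcal/mol barrier for the passage. The path was followed from one initial conformer. On the barrier the forecaster said 10.0 kcal/mol, which is 4.2 kcal/mol too low. The potential imitates ωB97M-V with def2-TZVPD. End minus start is 0.2 kcal/mol, too little to call one the lower. We mark one limit on the board before we put the pen down. Only this passage was computed, not the one that brings C4 past C3.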